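Which bonds have to be made and broken in `C[C@H:5]1[C:9](=[O:2])[CH2:1][CH:6]=[C:7]1Br>>C/[CH:5]=[C:7](\Br)[CH:6]=[CH2:1].[C-:9]#[O+:2]`? The step drawn here, read from left to right, is a cheletropic loss of carbon monoxide from a cyclic ketone to a diene. Start with C5-C9 and C1-C9: these two bonds break, and they are the two that tie C9 into the ring. No new bond joins atoms that stand apart in the reactant; every other change is a change of bond order between neighbours. What is the reactant? It is a five-membered ring, running C5, C9, C1, C6, C7, with the ketone at C9, where O2 is doubly bonded. What sits at C5 and C1, the two carbons bonded to C9? C5 carries a methyl group and one hydrogen and is a stereocentre as drawn; C1 is a methylene carbon with two hydrogens. The one carbon-carbon double bond of the ring is C7-C6. C7 bears the bromine and is bonded to C5, and C6 bears one hydrogen and is bonded to C1. What happens to the carbon frame? C7-C6 drops to a single bond, C5-C7 rises to a double bond, and C6-C1 rises to a double bond. That gives `[CH2:1]=[CH:6]/[C:7](Br)=[CH:5]/C`, an open-chain diene with the bromine on C7, the methyl group and one hydrogen on C5, and a methylene end at C1; the methyl group and the bromine stand cis across C5-C7. And the ketone carbon? C9-O2 rises to a triple bond, and the two atoms depart as the separate molecule `[C-]#[O+]`, drawn with a formal negative charge on carbon and a formal positive charge on oxygen. On geometries from B3LYP-D3(BJ)/def2-SVP throughout: electronic energies in the gas phase, with barriers from the reactant at its lowest located minimum. At B3LYP-D3(BJ)/def2-SVP this step's barrier is 51.8 kcal/mol, at B3LYP-D3(BJ)/def2-TZVP 48.2 kcal/mol: a move by -3.6 kcal/mol. Its class, 378 steps computed alike, has a median of -3.5 kcal/mol for that change, with eight of ten from -4.0 kcal/mol to -2.7 kcal/mol: this step lies inside that span. Add the class's median to a barrier at B3LYP-D3(BJ)/def2-SVP: in eight of ten or more of these steps the sum lay within 0.8 kcal/mol of the barrier at B3LYP-D3(BJ)/def2-TZVP; on a next step of the class allow for as much. For this step too the sum came within the allowance: 48.3 kcal/mol, 0.1 kcal/mol from its barrier at B3LYP-D3(BJ)/def2-TZVP.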